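Study note to self: one ester, four reacting atoms. Start from the drawing: `CO[C:8](=[O:9])[C@H:2](C)[Si:1](C)(C)C>>CO/[C:8]([O:9][Si:1](C)(C)C)=[CH:2]\C`. On the left, C2 bears a hydrogen, a methyl group, the trimethylsilyl group through Si1, and the ester carbon C8, and C2 is drawn as a stereocentre. Next door, C8 bears the carbonyl oxygen O9 and the methoxy group. Si1 has four neighbours, all carbon: its three methyl groups and C2. O9 is bonded to C8 alone. The step drawn here, read from left to right, is a 1,3-shift of a silyl group from carbon to oxygen.

So the atoms to watch are Si1, C2, C8 and O9. On the left they form a chain: Si1 on C2, C2 on C8, C8 on O9, with no bond between the two ends, Si1 and O9. Neither side carries a formal charge, and both sides hold the same atoms. The methoxy group, the methyl group on C2 and the three methyl groups on Si1 are spectators as drawn: none of their bonds is on the list of changes.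

One bond forms and one breaks. Si1-O9 forms and Si1-C2 breaks, so the trimethylsilyl group ends up on O9. C8-O9 drops to a single bond, which leaves O9 with two single bonds, one to C8 and one to Si1. C2-C8 rises to a double bond. C2, with its hydrogen and methyl group beside that double bond, is a stereocentre no more, and C8 keeps the methoxy group.

Both barriers count from the reactant at its lowest located minimum, at B3LYP-D3(BJ)/def2-SVP in the gas phase, with geometries and harmonic frequencies of that level; in this class one molecule passes through the saddle point. Added here is the change in zero-point energy, the energy that a molecule's vibrations keep even at absolute zero. 38.6 kcal/mol in electronic energy, 37.4 kcal/mol with zero-point energy: a correction of -1.2 kcal/mol. 135 reactions of the class are counted: their median correction is -1.0 kcal/mol, and four of five run from -1.2 kcal/mol to -0.8 kcal/mol. For a further reaction of the class: its electronic barrier less 1.0 kcal/mol, margin 0.2 kcal/mol: enough in at least four of five counted reactions. 38.6 kcal/mol less 1.0 kcal/mol leaves 37.6 kcal/mol; computed: 37.4 kcal/mol; the gap, 0.2 kcal/mol, lies inside the margin.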